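In `CS[C:5](=[S:7])[O:8][CH2:2]/[CH:4]=[CH:9]/Oc1ccccc1>>CS[C:5]([S:7][C@H:9](Oc1ccccc1)[CH:4]=[CH2:2])=[O:8]`, the bond S7-C9 has to be made and the bond O8-C2 has to be broken. Read from the drawing, S7 starts as the doubly bound sulfur on C5, and O8 starts as the oxygen joining C5 to a three-carbon chain. That chain has its double bond between C4 and C9 and carries the phenoxy group on C9. The methylthio group stays on C5 throughout, and the phenoxy group stays on C9, which ends up joined to S7. In the same step, C5-O8 rises to a double bond and S7-C5 drops to a single bond, while C2-C4 rises to a double bond and C4-C9 drops to a single bond. The step drawn here, read from left to right, is a [3,3] rearrangement of an O-allylic thiono compound to the S-allylic thiolo compound, drawn as one step.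

The saddle point and the minima on both sides were optimised at B3LYP-D3(BJ)/def2-SVP, and at that saddle point the reacting atoms form a ring of six atoms in a chair shape. M06-2X/6-311+G(d,p) and M06-2X/def2-TZVP enter as single points on those geometries. How high is the barrier at the level of the geometry? What do the other two levels give for this saddle point? What reaction energy belongs to each level, and by how much does each single-point barrier differ from the one at the level of the geometry?

What follows is electronic energy at B3LYP-D3(BJ)/def2-SVP in the gas phase, with each barrier counted from the reactant at its lowest located minimum, wherever nothing else is named. For the step as drawn, the calculation arrives at a 21.2 kcal/mol barrier above the reactant at its lowest located minimum, in electronic energy at B3LYP-D3(BJ)/def2-SVP in the gas phase. The next set of single points assigns the step a 26.4 kcal/mol barrier above the reactant at its lowest located minimum, in electronic energy at M06-2X/6-311+G(d,p)//B3LYP-D3(BJ)/def2-SVP in the gas phase. The remaining set assigns it a 27.9 kcal/mol barrier above the reactant at its lowest located minimum, in electronic energy at M06-2X/def2-TZVP//B3LYP-D3(BJ)/def2-SVP in the gas phase.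

The three levels also describe the two ends of the path, the reactant `CSC(=S)OC/C=C/Oc1ccccc1` and the product `C=C[C@@H](Oc1ccccc1)SC(=O)SC`. The optimised minima yield a -8.5 kcal/mol reaction energy between the reactant and the product, each at its lowest located minimum, in electronic energy at B3LYP-D3(BJ)/def2-SVP in the gas phase. Next in the same order stands a -9.0 kcal/mol reaction energy between the reactant and the product, each at its lowest located minimum, in electronic energy at M06-2X/6-311+G(d,p)//B3LYP-D3(BJ)/def2-SVP in the gas phase. The last of the three supplies a -8.4 kcal/mol reaction energy between the reactant and the product, each at its lowest located minimum, in electronic energy at M06-2X/def2-TZVP//B3LYP-D3(BJ)/def2-SVP in the gas phase.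

Now the barriers once again, each set against the level of the geometry. Taking the levels in the same order, with B3LYP-D3(BJ)/def2-SVP as the reference, M06-2X/6-311+G(d,p)//B3LYP-D3(BJ)/def2-SVP gives a barrier, counted from the reactant at its lowest located minimum, that is 5.2 kcal/mol higher, in electronic energy in the gas phase. For the remaining level, with B3LYP-D3(BJ)/def2-SVP as the reference, M06-2X/def2-TZVP//B3LYP-D3(BJ)/def2-SVP gives a barrier, counted from the reactant at its lowest located minimum, that is 6.7 kcal/mol higher, in electronic energy in the gas phase.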